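One bond has to form and one has to break in the step as drawn, `Brc1cc[c:3]([O:7]/[CH:6]=[N:2]/c2ccccc2)cc1>>Brc1cc[c:3]([N:2](c2ccccc2)[CH:6]=[O:7])cc1`: C3-N2 forms, and C3-O7 breaks. The step drawn here, read from left to right, is a Chapman rearrangement.

What is the starting molecule? The reactant, `Brc1cc[c:3]([O:7]/[CH:6]=[N:2]/c2ccccc2)cc1`, has two benzene rings joined through a chain of O7, C6 and N2. C6 bears one hydrogen, a single bond to O7 and a double bond to N2. N2 carries a plain phenyl group. O7 is bonded to C3, a carbon of the second ring.

What sits around C3? That second ring is a bromophenyl group. The bromine stands on the ring carbon opposite C3, and the two ring carbons beside C3 each bear a hydrogen. In the reactant the path from C3 to N2 runs through O7 and C6.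

How many molecules take part? One goes in and one comes out, with every atom kept: reactant and product are isomers, and the new bond forms within the one molecule.

Which bonds change, and how? C3-N2 forms. C3-O7 breaks. O7-C6 rises to a double bond. C6-N2 drops to a single bond.

What is new in the product? In `[O:7]=[CH:6][N:2](c1ccccc1)[c:3]1ccc(Br)cc1`, N2 bears three carbon atoms: C3 of the bromophenyl ring, a carbon of the phenyl ring, and C6. C6 keeps its hydrogen and now holds O7 as a carbonyl oxygen, bonded to no other atom.

The geometries come from B3LYP-D3(BJ)/def2-SVP; the barriers, electronic energies in the gas phase, count from the reactant at its lowest located minimum. The barrier of this step: 44.5 kcal/mol at B3LYP-D3(BJ)/def2-SVP; 44.7 kcal/mol at ωB97M-V/def2-TZVP; the move, +0.2 kcal/mol. Of its class 102 steps are computed alike: for them that move has a median of +0.3 kcal/mol, and eight of ten lie between -0.8 kcal/mol and +1.2 kcal/mol: this step lies inside that span. The class's median move, +0.3 kcal/mol, is small: what counts on a next step of this class computed alike is the allowance: the barrier at B3LYP-D3(BJ)/def2-SVP with the median added came within 1.1 kcal/mol of the barrier at ωB97M-V/def2-TZVP in eight of ten or more of these steps. Held against this step: the sum, 44.8 kcal/mol, lies 0.1 kcal/mol from the barrier at ωB97M-V/def2-TZVP, 44.7 kcal/mol: inside the allowance.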